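`c1(c2cccc(C)c2nc([nH]1)C[S:5][C@H:7]1[CH2:4][CH2:1][C@@H:3]([CH2:8][CH2:6]1)[OH:2])=O`

A benzene ring and a pyrimidinone ring share an edge, and the benzene side of that fused pair carries a methyl group; from the pyrimidinone carbon between the nitrogens, a methylene leads to sulfur S5, which joins a cyclohexane ring: `c1(c2cccc(C)c2nc([nH]1)C[S:5][C@H:7]1[CH2:4][CH2:1][C@@H:3]([CH2:8][CH2:6]1)[OH:2])=O`. You asked what moves here. What happens here is a cyclohexane ring passing out of its chair. The folding atoms are C7-C4-C1-C3-C8-C6. S5 sits on C7 and the hydroxyl oxygen O2 on C3, directly across the ring from each other, and the fused pair hangs from S5 through its methylene. Both geometries and energies are those of OrbMol v2, a neural network potential. The drawing leaves some things open. How do the groups stand on the ring at the start? What shape does the ring reach? How much energy does the step cost? The chair is the one in which S5 on C7 is equatorial and O2 on C3 is equatorial. From the chair the ring goes over to a twist-boat. In the chair the total pucker of the ring is 0.58 Å, at the top 0.60 Å, in the twist-boat 0.79 Å. The measure is gas-phase electronic energy, from the starting minimum. The path crosses a saddle point 11.5 kcal/mol above the start. The path was followed from one starting conformer. The second minimum sits 6.1 kcal/mol above the first. That leaves 5.4 kcal/mol for the reverse step. The potential approximates ωB97M-V/def2-TZVPD. Throughout, S5 stays bonded to C7 and O2 to C3, and the fused pair rides along on its methylene link. This is the first leg of a ring inversion; the way on to the other chair was not computed.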